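Each reacting atom in this case can be placed from the drawing alone. In `O=C1CC[CH:4]=[C:1]1Br` the double bond joins C1 and C4 inside a five-membered ring. C1 carries a bromine and is bonded directly to the ring carbonyl carbon, while C4 carries one hydrogen and a ring methylene group. In `CC[C:7]#[N+:3][O-:9]` the carbon C7 carries the ethyl group and is triply bonded to N3, which bears a formal positive charge. N3 is in turn bonded to O9, which bears a formal negative charge. The reacting ends of this partner are C7 and O9, with N3 between them.

Two new bonds must form, one at each end of that chain, and the double bond offers two ways of pairing them. Path 1 joins C7 to C4 and O9 to C1, giving `CC[C:7]1=[N:3][O:9][C@@:1]2(Br)C(=O)CC[C@@H:4]12`. Path 2 joins C7 to C1 and O9 to C4, giving `CC[C:7]1=[N:3][O:9][C@H:4]2CCC(=O)[C@@:1]12Br`. On either path C1-C4 drops to a single bond, C7-N3 drops to a double bond, and a new five-membered ring holding C7, N3, O9, C1 and C4 is fused to the original ring. The two products differ in what is attached to the bromine-bearing carbon: C1 is bonded to O9 in the product of path 1 and to C7 in the product of path 2. C4 holds the other new bond in each case, to C7 on path 1 and to O9 on path 2.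

The forecaster reasoned from the structures alone that the carbonyl would pull density from the double bond and leave C4 as the electrophilic end. It mistook C7 for the nucleophilic end of its partner, though in a nitrile oxide that end is the oxygen, and so reasoned that C7 would seek out C4, with O9 closing onto C1. The forecaster argued that path 2 would send C7 to the least electrophilic alkene carbon, flanked by the carbonyl and the bromine. It thought that the ethyl-bearing C7 would sit best at the open carbon C4, and that the slim O9 would suit the bromine-bearing C1. It reasoned that the bromine would also slightly favour path 1 by stabilising a partial negative charge on C1. The forecaster expected that path 1 would have the lower barrier, and it expected that a clear gap would separate the two.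

Unless something else is named, an energy here is an electronic energy at ωB97M-V/def2-TZVP on geometries from B3LYP-D3(BJ)/def2-SVP in the gas phase, and a barrier is counted from the separated molecules. Concerning the two barriers, the blind forecast that path 1 would have the lower barrier does not hold: the barrier in electronic energy above the separated molecules at ωB97M-V/def2-TZVP//B3LYP-D3(BJ)/def2-SVP in the gas phase on path 1, 14.3 kcal/mol, is higher than that on path 2, 9.0 kcal/mol. The blind forecast of 4.0 kcal/mol for the gap by which path 1 would lie below the other, both barriers taken in electronic energy above the separated molecules at ωB97M-V/def2-TZVP//B3LYP-D3(BJ)/def2-SVP in the gas phase, came out 9.3 kcal/mol too large. In the calculation, path 2 is favoured over path 1, of the paths computed, and the barrier in electronic energy above the separated molecules at ωB97M-V/def2-TZVP//B3LYP-D3(BJ)/def2-SVP in the gas phase of path 2 lies 5.3 kcal/mol below that of path 1.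

What do the two saddle points look like? At the transition state of each path the reacting atoms form a ring of five atoms, C7, N3, O9, C1 and C4. By bond order is meant the Wiberg bond order in the IAO basis, at B3LYP-D3(BJ)/def2-SVP. On path 1 the optimised structure has 2.08 Å for C7-C4 and 2.47 Å for O9-C1 at the transition state of path 1. On average the two forming bonds stand at 27% of their change in bond order, and at the transition state of path 1, O9-C1 is less advanced than C7-C4. Path 2 has its own pair of distances, 2.21 Å for C7-C1 and 2.11 Å for O9-C4 at the transition state of path 2. On average the two forming bonds stand at 32% of their change in bond order, and O9-C4 and C7-C1 are about equally far along at the transition state of path 2.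

Set side by side, the two structures differ in the balance between their forming bonds: the synchronicity at the transition state of path 2, 0.92, is larger than that at the transition state of path 1, 0.63. Turning to the products, the reaction energy in electronic energy between the separate, relaxed molecules of the two sides at ωB97M-V/def2-TZVP//B3LYP-D3(BJ)/def2-SVP in the gas phase on path 1, -43.5 kcal/mol, is higher than that on path 2, -45.6 kcal/mol. The method used for the geometries gives a second pair of barriers: the barrier in electronic energy above the separated molecules at B3LYP-D3(BJ)/def2-SVP in the gas phase on path 1, 8.6 kcal/mol, is higher than that on path 2, 4.9 kcal/mol.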